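Which bonds have to be made, and which broken? Read the step as drawn: `CC(=O)[N-:4][N+:6](C)=[CH2:9].c1coc([C:1]#[CH:3])c1>>CC(=O)[N:4]1[N:6](C)[CH2:9][CH:3]=[C:1]1c1ccco1`. You can count them straight off. Two bonds form, C9-C3 and N4-C1, and no bond breaks. C9-N6 drops to a single bond, and C3-C1, a triple bond on the left, stands as a double bond on the right. What sits on these atoms? N4 bears the acetyl group and the negative charge, N6 bears the methyl group and the positive charge, and C9 is a methylene end. C1 carries the furan ring, and C3 is the alkyne carbon with the hydrogen. The product has a new five-membered ring.

As drawn, from left to right, this step is a 1,3-dipolar cycloaddition of an azomethine imine to an alkyne.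

The saddle point and the minima on both sides were optimised at B3LYP-D3(BJ)/def2-SVP in gas phase. Every other level you meet here is a single point on those structures. So what is open? How high is the barrier at each level, and how far does it lie from the value at the geometry's own level? And what happens to the reaction energy?

Unless something else is named, an energy here is an electronic energy at B3LYP-D3(BJ)/def2-SVP in the gas phase and a barrier is counted from the separated molecules. Start with the geometry's own level. The calculation gives a 5.4 kcal/mol barrier in electronic energy above the separated molecules at B3LYP-D3(BJ)/def2-SVP in the gas phase. For the step as a whole, it finds a reaction energy that comes to -64.4 kcal/mol in electronic energy between the separate, relaxed molecules of the two sides at B3LYP-D3(BJ)/def2-SVP in the gas phase.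

Now keep the functional and change the basis set. What do you get? This single point yields an 8.8 kcal/mol barrier in electronic energy above the separated molecules at B3LYP-D3(BJ)/def2-TZVP//B3LYP-D3(BJ)/def2-SVP in the gas phase. Beside it stands a reaction energy that comes to -55.3 kcal/mol in electronic energy between the separate, relaxed molecules of the two sides at B3LYP-D3(BJ)/def2-TZVP//B3LYP-D3(BJ)/def2-SVP in the gas phase. From B3LYP-D3(BJ)/def2-SVP to B3LYP-D3(BJ)/def2-TZVP//B3LYP-D3(BJ)/def2-SVP the barrier, counted from the separated molecules, rises by 3.4 kcal/mol; both barriers are in electronic energy in the gas phase.

Next, go back to the original basis set and change the functional. Here you read a 4.8 kcal/mol barrier in electronic energy above the separated molecules at PBE0-D3(BJ)/def2-SVP//B3LYP-D3(BJ)/def2-SVP in the gas phase. With it comes a reaction energy that comes to -73.5 kcal/mol in electronic energy between the separate, relaxed molecules of the two sides at PBE0-D3(BJ)/def2-SVP//B3LYP-D3(BJ)/def2-SVP in the gas phase. From B3LYP-D3(BJ)/def2-SVP to PBE0-D3(BJ)/def2-SVP//B3LYP-D3(BJ)/def2-SVP the barrier, counted from the separated molecules, moves by 0.6 kcal/mol: the two values count as about the same; both barriers are in electronic energy in the gas phase.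

One level remains, and it differs from the geometry's own in functional and in basis set both. Its single point yields an 8.6 kcal/mol barrier in electronic energy above the separated molecules at M06-2X/6-31G(d)//B3LYP-D3(BJ)/def2-SVP in the gas phase. For the whole step you have a reaction energy that comes to -67.6 kcal/mol in electronic energy between the separate, relaxed molecules of the two sides at M06-2X/6-31G(d)//B3LYP-D3(BJ)/def2-SVP in the gas phase. From B3LYP-D3(BJ)/def2-SVP to M06-2X/6-31G(d)//B3LYP-D3(BJ)/def2-SVP the barrier, counted from the separated molecules, rises by 3.2 kcal/mol; both barriers are in electronic energy in the gas phase.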